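Reading the drawing `C[n:9]1[n:7][n:4][c:6](-c2cccc(Cl)c2)[n:3]1>>C[N-:9][N+:3]#[C:6]c1cccc(Cl)c1.[N:7]#[N:4]`, two groups sit on the reacting atoms: a methyl group on N9 and a phenyl ring on C6, and that phenyl ring has a chlorine at its meta position.

The step drawn here, read from left to right, is a loss of dinitrogen from a 2,5-disubstituted tetrazole to a nitrile imine.

The starting material, `C[n:9]1[n:7][n:4][c:6](-c2cccc(Cl)c2)[n:3]1`, is a five-membered ring of four nitrogens and one carbon. Going round the ring, N9 is bonded to N7, N7 to N4, N4 to C6, C6 to N3, and N3 back to N9. N7, N4 and N3 carry no substituent. N9 has the methyl group besides its two ring neighbours, and C6 has the phenyl ring besides its own two. No reacting atom carries a hydrogen, and the starting ring is drawn with no formal charges. The chlorine stands on the phenyl ring, away from the five reacting atoms, and it is drawn the same on both sides of the arrow.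

Two ring bonds break: C6-N4 and N9-N7. These two cuts lift N7 and N4 out of the ring as a pair that is still joined. That pair is the small product, `[N:7]#[N:4]`, with N7-N4 drawn as a triple bond and nothing else on either nitrogen. The three remaining ring atoms stay joined as an open chain, with N9 on N3 and N3 on C6, in `C[N-:9][N+:3]#[C:6]c1cccc(Cl)c1`. In this product C6-N3 is drawn as a triple bond, N3 bears a formal plus charge, and N9 bears a formal minus charge alongside its methyl group. C6 still holds the phenyl ring. No bond forms between atoms that were apart in the ring, and one molecule on the left gives two on the right.

Both barriers count from the reactant at its lowest located minimum, at B3LYP-D3(BJ)/def2-SVP, with geometries and harmonic frequencies of that level, as an ideal gas at 298.15 K and 1 atm; in this class one molecule passes through the saddle point.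

A Gibbs free energy of activation adds to the electronic barrier the changes in zero-point energy, thermal enthalpy and, times minus the temperature, entropy.

44.4 kcal/mol in electronic energy, 39.5 kcal/mol in free energy: a correction of -4.9 kcal/mol.

The entropy term alone comes to -1.8 kcal/mol: a single molecule keeps its translation and nearly all its rotation on the way to the saddle point.

Four in five of 197 counted reactions of the class show a correction from -5.0 kcal/mol to -4.1 kcal/mol, median -4.7 kcal/mol; here it lies inside that range.

Among these reactions a correction of -4.7 kcal/mol brought the electronic barrier to the one in free energy, within a margin of 0.6 kcal/mol, in at least four cases in five.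

What the median correction gives here, 39.7 kcal/mol, misses the computed 39.5 kcal/mol by 0.2 kcal/mol: inside the margin.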